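Student: How close does a forecast made from the drawing alone come to the computed barrier and transition state of this step?

Tutor: Let us begin with what the forecaster could see, and what not. It saw the two structures, the bonds that change, the level and the medium, and it saw none of the numbers of the calculation. You can stand where it stood. Here is the step: `COc1cccc(/[CH:1]=[CH:9]/[CH2:7][B:6](F)F)c1>>COc1cccc([C@H:1]([CH:9]=[CH2:7])[B:6](F)F)c1`. The step drawn here, read from left to right, is a 1,3-borotropic shift of an allylboron compound.

Read the left side atom by atom. The boron atom B6 carries two fluorines and stands on the methylene carbon C7. C7 is joined to C9, and C9 is double-bonded to C1, which carries the methoxyphenyl ring. On the right side B6 stands on C1, and the double bond lies between C9 and C7, with C7 now a methylene end. B6-C1 forms and B6-C7 breaks. C7-C9 rises to a double bond and C9-C1 drops to a single bond.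

From here on we leave the drawing and follow the forecaster's reasoning. The forecaster pictured boron bonded in part to both C7 and C1 at the transition state, with its empty p orbital reaching toward both carbons. The forecaster reasoned that the two fluorines would donate lone-pair density into that empty orbital. That donation should blunt the electrophilicity that drives the bridging. The forecaster guessed a figure for the barrier from that blunted boron.

The forecaster argued that the methoxyphenyl ring would conjugate with the double bond at C1 in the reactant and that this conjugation would be lost in the product. The shift should therefore be uphill in free energy. A transition state on such a step should lie displaced toward the product, and the forecaster judged this one late. The forecaster expected B6-C1 to be somewhat shorter than B6-C7 at that point. The aryl ring should also stabilise charge developing at C1, and that should keep the gap between the two lengths small. The forecaster guessed a length for each bond.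

Now to the calculation, beginning with the height of the climb. Barriers are counted from the minimum at the reactant end of the path; unless something else is named they are given in free energy (low modes after Grimme, 1 atm), in the gas phase, at ωB97M-V/def2-TZVP//B3LYP-D3(BJ)/def2-SVP. For this step the calculation gives a 32.0 kcal/mol barrier in free energy (low modes after Grimme, 1 atm) above the minimum at the reactant end of the path at ωB97M-V/def2-TZVP//B3LYP-D3(BJ)/def2-SVP in the gas phase. The blind forecast of 22.0 kcal/mol for the barrier in free energy (low modes after Grimme, 1 atm) above the minimum at the reactant end of the path at ωB97M-V/def2-TZVP//B3LYP-D3(BJ)/def2-SVP in the gas phase was 10.0 kcal/mol too low. Next comes the balance of the step, with a reaction energy of 4.8 kcal/mol in free energy (low modes after Grimme, 1 atm) between the minima at the two ends of the path at ωB97M-V/def2-TZVP//B3LYP-D3(BJ)/def2-SVP in the gas phase. The path runs in one stage.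

Now the two bonds to boron, one at a time. Take B6-C7, the bond that breaks. The computed path has B6-C7 measuring 1.57 Å at the reactant end of the path. The optimised structure has B6-C7 measuring 1.87 Å at the transition state. The forecast of 2.18 Å for B6-C7 was 0.31 Å too long.

Turn to B6-C1, the bond that forms. The path closes with B6-C1 measuring 1.57 Å at the product end of the path. The optimised saddle structure shows B6-C1 measuring 1.81 Å at the transition state. The forecast of 2.05 Å for B6-C1 was 0.24 Å too long. Set side by side, B6-C7 at the transition state, 1.87 Å, is longer than B6-C1, 1.81 Å.

Lengths are one measure, and bond orders are the other. The bond orders are of Wiberg's kind, in the IAO basis and the charges are IAO charges, at B3LYP-D3(BJ)/def2-SVP. So how far have the bonds come? For B6-C1 the computed structure has a B6-C1 bond order of 0.53 at the transition state, and B6-C1 has covered 56% of the way to its product bond order. For B6-C7 it has a B6-C7 bond order of 0.49, and B6-C7 has covered 49% of the way to its product bond order. The two carbon-carbon bonds of the allyl frame stand at a C7-C9 bond order of 1.32 and a C9-C1 bond order of 1.21. On average the two forming and breaking bonds stand at 53% of their change in bond order. The blind forecast that the transition state would be late does not hold: this is a central transition state.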